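I start with what is drawn. One partner is `C[C:1](=[O:8])O`. Its carbon C1 carries a methyl group, a hydroxyl group and the doubly bonded oxygen O8. The other partner is `C/[CH:6]=[CH:9]/N`. Its carbon C6 carries a methyl group. Its carbon C9 carries the amino group. C6 and C9 are joined by a double bond.

The product is `C[C@H:6]1[C@H:9](N)[O:8][C@@:1]1(C)O`. I count the ring: C1, O8, C9, C6. Four atoms, one of them oxygen. So two new bonds are needed. C1-C6 forms. O8-C9 forms. C9-C6 drops to a single bond. C1-O8 drops to a single bond. The whole change reads `C[C:1](O)=[O:8].C/[CH:6]=[CH:9]/N>>C[C@@:1]1(O)[O:8][C@@H:9](N)[C@@H:6]1C`.

What would one expect from that alone? The forecaster reasoned that an even closure of a four-membered ring from two double bonds would be disfavoured. It reasoned that the nitrogen lone pair should push electron density onto C6. C1 was thought to be the electrophilic end of the acid. C6 should therefore attack C1, and O8 should swing onto C9 only afterwards. The forecaster pictured a charge-separated arrangement in between, and it expected a carbon-carbon stage and then a ring-closing stage through a single transition state. The forecaster argued that nothing in the medium would steady those charges. It held that the carbonyl double bond and the conjugation of the amino alkene would both be given up. The forecaster concluded that the climb should be costly. It judged that the transition state should sit midway in geometry.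

Now I walk the path. I need conventions for that. On energies: barriers are counted from the complex of the two partners; unless something else is named they are given in electronic energy, in the gas phase, at B3LYP-D3(BJ)/def2-SVP. On the bonds: charges are IAO charges and bond orders are Wiberg bond orders in the IAO basis.

I look at the reactant end. Where do the two forming contacts stand there? The calculation gives that at 2% of the stretch of the path in which the bonds change the electronic energy at B3LYP-D3(BJ)/def2-SVP in the gas phase is 20.7 kcal/mol above the complex of the two partners, with C1-C6 at 2.33 Å (bond order 0.09), O8-C9 at 2.55 Å (0.02).

Next question: how high is the top? The calculation gives a 46.8 kcal/mol barrier in electronic energy above the complex of the two partners at B3LYP-D3(BJ)/def2-SVP in the gas phase. Beside it stands a 44.7 kcal/mol barrier in electronic energy above the complex of the two partners at ωB97M-V/def2-TZVP//B3LYP-D3(BJ)/def2-SVP in the gas phase. On the height, the blind forecast of 30.0 kcal/mol for the barrier in electronic energy above the complex of the two partners at B3LYP-D3(BJ)/def2-SVP in the gas phase came out 16.8 kcal/mol too low.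

Where on the path is that top? By the calculation, the transition state lies at 43% of the stretch of the path in which the bonds change. On its position, the blind forecast that the transition state would be central holds: judged by how far the bond changes have come, the transition state is central.

Now the two new bonds, one against the other. Which is further at the top? By the calculation, at the transition state, C1-C6 is further along than O8-C9. I check each bond on its own scale. The calculation gives that C1-C6 reaches half of its change at 35% of the stretch of the path in which the bonds change. It also gives that O8-C9 reaches half of its change at 62% of that stretch. On the sequence, the blind forecast that C1-C6 would change before O8-C9 along the path holds: along the path O8-C9 lags behind C1-C6.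

Does the path fall into parts? On its shape, the forecast that the path would run in two stages does not hold: the path has a single stage.

I finish at the product end. The ring atoms are what to look at there, the oxygen contact above all. The calculation gives that at 99% of the stretch of the path in which the bonds change the electronic energy at B3LYP-D3(BJ)/def2-SVP in the gas phase is 21.5 kcal/mol above the complex of the two partners, with C1-C6 at 1.55 Å (bond order 0.93), O8-C9 at 1.62 Å (0.78).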